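The groups on and next to the reacting atoms can be read off the drawing: `C=CC[N:1]=[N+:9]=[N-:3].FC(F)(F)C[C:5]#[CH:2]>>C=CC[n:1]1[n:9][n:3][cH:2][c:5]1CC(F)(F)F`. The step drawn here, read from left to right, is a 1,3-dipolar cycloaddition of an azide to an alkyne.

What sits at the two ends of the azide? N1 carries a methylene group, and this methylene is joined to a vinyl group. N3 is the terminal nitrogen, with a formal negative charge and no substituent. N9 stands between them with a formal positive charge.

What sits at the two ends of the alkyne? C5 carries a methylene group, which bears a trifluoromethyl group. C2 is the terminal carbon and carries one hydrogen.

Which bonds are new on the product side, and which are gone? N1-C5 forms and N3-C2 forms, and no bond breaks as drawn. C5-C2, the triple bond of the alkyne, is a ring bond in the product. N1-N9 and N9-N3, drawn double in the azide, are ring bonds there too.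

What is the product? It is one molecule, a triazole: a five-membered ring of three nitrogens and two carbons, with no formal charges. N1 and C5 are neighbours in this ring, and each carries its methylene group.

Each reaction energy is taken between the separate, relaxed molecules of the two sides; the geometries come from B3LYP-D3(BJ)/def2-SVP and stay the same at both levels; the comparison is of electronic energies in the gas phase. The reaction energy of this step is -70.6 kcal/mol at B3LYP/def2-SVP, -77.6 kcal/mol at B3LYP-D3(BJ)/def2-SVP; that is a shift of -7.0 kcal/mol. In this class, with 427 steps counted, the same change of level shifts the reaction energy by -6.7 kcal/mol in the median, by -8.2 kcal/mol to -5.3 kcal/mol in eight of ten; among those counted, this step lies inside that span. On a further step of the class, the estimate of the reaction energy at B3LYP-D3(BJ)/def2-SVP is the value at B3LYP/def2-SVP less 6.7 kcal/mol, usually to within 1.5 kcal/mol (how far the span above reaches from its median); it is the shift's spread that the margin measures: how near either level comes to the true value is another matter. Worked on this step, -70.6 kcal/mol less 6.7 kcal/mol makes -77.3 kcal/mol, against -77.6 kcal/mol at B3LYP-D3(BJ)/def2-SVP; 0.3 kcal/mol apart, inside the margin.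

How often such an estimate holds was counted on some computed cases of the class; for further cases it may hold less often.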